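`COC(=O)Oc1cc[c:5]([O:3]/[C:8](C)=[N:1]/C)cc1`

Two bonds have to change at the ring carbon: C5-N1 forms and C5-O3 breaks. The labelled reaction carries both: `COC(=O)Oc1cc[c:5]([O:3]/[C:8](C)=[N:1]/C)cc1>>COC(=O)Oc1cc[c:5]([N:1](C)[C:8](C)=[O:3])cc1`. As drawn, from left to right, this step is a Chapman rearrangement.

The reactant, `C/[N:1]=[C:8](\C)[O:3][c:5]1ccc(OC(=O)OC)cc1`, is a neutral imidate built on one benzene ring of six carbons, with two groups para to each other. C5 is the ring carbon that bears O3, and its two ring neighbours each carry a hydrogen. O3 is the single link between the ring and C8. C8 carries three things: O3 by a single bond, a methyl group by a single bond, and N1 by a double bond. N1 carries a methyl group and no hydrogen. At the ring position para to C5 stands a methyl carbonate group, joined to the ring through an oxygen; its carbon bears a carbonyl oxygen and a methoxy group. No bond of that group is among those that change, and neither methyl group on C8 and N1 has a changing bond.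

All four changing bonds lie among the atoms C5, O3, C8 and N1. C5-N1 forms, a new link between the ring and the nitrogen. C5-O3 breaks, so the ring keeps no bond to O3. O3-C8 rises to a double bond, and C8-N1 drops to a single bond. Reactant and product are isomers. What is new in `COC(=O)Oc1cc[c:5]([N:1](C)[C:8](C)=[O:3])cc1` is an amide: N1 now bears the ring, its methyl group and C8, and O3 is the carbonyl oxygen on C8.

Both barriers count from the reactant at its lowest located minimum, at B3LYP-D3(BJ)/def2-SVP in the gas phase, with geometries and harmonic frequencies of that level; in this class one molecule passes through the saddle point. Vibrations keep half a quantum each even at absolute zero: the zero-point energy; its change on the way to the saddle point goes into the barrier. In electronic energy 40.8 kcal/mol, with zero-point energy 39.3 kcal/mol: this reaction's correction comes to -1.5 kcal/mol. Over 127 counted reactions of the class: a median of -1.7 kcal/mol, -1.9 kcal/mol to -1.4 kcal/mol for four in five. What to try on a further reaction of the class: take off 1.7 kcal/mol, allow a margin of 0.3 kcal/mol; at least four cases in five stayed inside that. For this reaction the median correction gives 39.1 kcal/mol, the computed barrier 39.3 kcal/mol: a gap of 0.2 kcal/mol, inside the margin.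

How often such an estimate holds was counted on some computed cases of the class; for further cases it may hold less often.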